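Let us put the two partners on the board: the nitrone `CC(=O)/[CH:1]=[N+:4](/C)[O-:3]` and the alkyne `CC(C)[C:8]#[CH:7]`. In the nitrone, C1 carries the acetyl group and is double-bonded to N4; N4 carries a methyl group and the formal positive charge, and O3 on N4 carries the formal negative charge. In the alkyne, C7 is the terminal carbon with its hydrogen, and C8 carries the isopropyl group. We bring the ends of the nitrone, C1 and O3, onto the two alkyne carbons. Two new bonds form, and a ring of five atoms closes. The fork lies in which alkyne carbon goes to which end.

We write the substituted carbon at carbon path as `CC(=O)/[CH:1]=[N+:4](/C)[O-:3].CC(C)[C:8]#[CH:7]>>CC(=O)[C@@H:1]1[N:4](C)[O:3][CH:7]=[C:8]1C(C)C`. Here C1-C8 forms and O3-C7 forms, and the isopropyl group ends up on the ring carbon bound to C1. We write the substituted carbon at oxygen path as `CC(=O)/[CH:1]=[N+:4](/C)[O-:3].CC(C)[C:8]#[CH:7]>>CC(=O)[C@H:1]1[N:4](C)[O:3][C:8](C(C)C)=[CH:7]1`. Here C1-C7 forms and O3-C8 forms, and the isopropyl group ends up on the ring carbon bound to O3. On both paths C1-N4 drops to a single bond, and C7-C8 is drawn triple on the left and double on the right.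

We have the same atoms and two different pairings. How far have the new bonds come at each saddle point? How high is each barrier? Which path does the calculation favour, and where do the two transition states differ?

We take the substituted carbon at carbon path to its saddle point. The reacting atoms there form a ring of five atoms, and the shape is s-trans: the non-reacting carbonyl group on C1 has its oxygen on the side of its bond to C1 away from the double bond C1-N4. We need a yardstick for the new bonds, and the bond orders are of Wiberg's kind, in the IAO basis, at B3LYP-D3(BJ)/def2-SVP. In the calculation, C1-C8 has covered 32% of the way to its product bond order at the transition state of the substituted carbon at carbon path, and O3-C7 has covered 34% of the way to its product bond order. Which of the pair has come further here? O3-C7 and C1-C8 are about equally far along at the transition state of the substituted carbon at carbon path.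

Now we walk the substituted carbon at oxygen path, whose saddle point is also s-trans, with a ring of five reacting atoms. On this path, C1-C7 has covered 34% of the way to its product bond order at the transition state of the substituted carbon at oxygen path, and O3-C8 has covered 28% of the way to its product bond order.

Next come the heights of the two saddle points. For the energies, unless the sentence names something else, read every energy as electronic energy at ωB97M-V/def2-TZVP on geometries from B3LYP-D3(BJ)/def2-SVP in the gas phase and every barrier as measured from the separated molecules. Setting the two barriers side by side, from the substituted carbon at oxygen path to the substituted carbon at carbon path the barrier in electronic energy above the separated molecules at ωB97M-V/def2-TZVP//B3LYP-D3(BJ)/def2-SVP in the gas phase goes up by 1.6 kcal/mol, from 10.7 kcal/mol to 12.3 kcal/mol. With both barriers on the board, the substituted carbon at oxygen path is favoured over the substituted carbon at carbon path, of the paths computed.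

Where do the two saddle points differ? We start with the progress over both forming bonds. The mean share of their change in bond order that the two forming bonds have made at the transition state of the substituted carbon at oxygen path, 31%, and that at the transition state of the substituted carbon at carbon path, 33%, are about the same. And where do they stand along their paths? The transition state is early in both paths. How evenly do the two forming bonds share the work in each? The synchronicity at the transition state of the substituted carbon at carbon path, 0.98, is larger than that at the transition state of the substituted carbon at oxygen path, 0.91.

What about the two ends of the fork? In the two products the isopropyl group stands on different ring carbons. The reaction energy in electronic energy between the separate, relaxed molecules of the two sides at ωB97M-V/def2-TZVP//B3LYP-D3(BJ)/def2-SVP in the gas phase on the substituted carbon at carbon path, -49.2 kcal/mol, is higher than that on the substituted carbon at oxygen path, -52.2 kcal/mol. A closing look at the two barriers comes from the method behind the geometries: the barrier in electronic energy above the separated molecules at B3LYP-D3(BJ)/def2-SVP in the gas phase on the substituted carbon at carbon path, 8.0 kcal/mol, is higher than that on the substituted carbon at oxygen path, 6.9 kcal/mol.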